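The bonds to be made and broken stand in the drawing `C[C:8](=[O:3])[N:9](c1ccc(Br)cc1)[SiH3:1]>>C/[C:8]([O:3][SiH3:1])=[N:9]\c1ccc(Br)cc1`: Si1-O3 forms and Si1-N9 breaks. As drawn, from left to right, this step is a 1,3-shift of a silyl group from nitrogen to oxygen. The reactant is a silylated amide of acetic acid. Its carbonyl carbon C8 carries a methyl group, a double bond to O3 and a single bond to N9. O3 has C8 as its one neighbour. N9 has three neighbours, all joined by single bonds: C8, the silicon atom Si1 and a para-bromophenyl group, which is attached through a ring carbon. The bromine stands on the ring carbon opposite that point of attachment. Si1 bears three hydrogens beside its bond to N9. The product is a silyl imidate, an isomer of the reactant with neither side carrying a formal charge. O3 now stands between C8 and Si1 as a bridging oxygen, and N9 has two neighbours, C8 and the para-bromophenyl group. N9-C8 rises to a double bond. C8-O3 drops to a single bond. C8 therefore carries the methyl group, the silyloxy oxygen O3 and the imine nitrogen N9 in the product. Both levels are run on one set of geometries, from B3LYP-D3(BJ)/def2-SVP; a reaction energy is the difference between the reactant and the product, each at its lowest located minimum; electronic energies in the gas phase are used throughout. This step's reaction energy is -0.5 kcal/mol at M06-2X/def2-TZVP and 1.1 kcal/mol at ωB97M-V/def2-TZVP; that is a shift of +1.6 kcal/mol; the reaction energy's sign turns between the two levels. In this class, with 198 steps counted, the shift has a median of +0.9 kcal/mol, eight of ten from +0.5 kcal/mol to +1.4 kcal/mol; this step, one of those counted, lies over that span. On a further step of the class, add 0.9 kcal/mol to its reaction energy at M06-2X/def2-TZVP to estimate the one at ωB97M-V/def2-TZVP; the margin is 0.5 kcal/mol, that span's farthest reach from its median; it is the shift's spread that the margin measures: how near either level comes to the true value is another matter. Applied to this step, the rule turns -0.5 kcal/mol into 0.4 kcal/mol (plus 0.9 kcal/mol); the calculation at ωB97M-V/def2-TZVP has 1.1 kcal/mol, a gap of 0.7 kcal/mol, outside the margin.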